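`CCC[C:3]#[N+:4][S-:9].C[CH:5]=[CH2:2]>>CCC[C:3]1=[N:4][S:9][C@@H:5](C)[CH2:2]1`

`Fc1ccccc1[C:3]#[N+:4][S-:9].C[CH:5]=[CH2:2]>>C[C@H:5]1[S:9][N:4]=[C:3](c2ccccc2F)[CH2:2]1`

Read from left to right, both reactions drawn here are of one class: each is a 1,3-dipolar cycloaddition of a nitrile sulfide to an alkene.

Propene is the alkene partner in both reactions, and the reacting end of the nitrile sulfide is the same in both: the chain of C3, N4 and S9, drawn with a triple bond between C3 and N4, a positive charge on N4 and a negative charge on S9. In propene, C2 is the terminal methylene carbon and C5 is the carbon bearing the methyl group; a double bond joins them. Two bonds form in each reaction: C3-C2, from the carbon end of the nitrile sulfide to the methylene end of propene, and S9-C5, from the sulfur end to the methyl-bearing carbon. No bond breaks outright. C2-C5 drops to a single bond, and C3-N4 is drawn as a double bond in the product. The one group that is changed is an open chain of three carbons in the propyl member and a benzene ring with fluorine on the carbon neighbouring the point of attachment in the 2-fluorophenyl member. This group stands on C3, an atom that gains a bond, C3-C2. Each product is a neutral five-membered ring. Its atoms run C3, N4, S9, C5, C2, with the methyl group on C5 and the varied group on C3.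

One set of geometries, from B3LYP-D3(BJ)/def2-SVP, serves both levels; no lower barrier is named where the two lie within 1.0 kcal/mol; electronic energy and the gas phase apply to every barrier here; the two barriers have the same kind of zero: the separated molecules.

For the propyl member the barrier at B3LYP/def2-SVP is 11.9 kcal/mol, for the 2-fluorophenyl member it is 13.2 kcal/mol; the propyl member's is the lower by 1.3 kcal/mol.

At B3LYP-D3(BJ)/def2-SVP the barrier is 4.7 kcal/mol for the propyl member and 5.4 kcal/mol for the 2-fluorophenyl member; the gap, 0.7 kcal/mol, is too close to call.

With the change of level the propyl member's barrier moves by -7.2 kcal/mol and the 2-fluorophenyl member's by -7.8 kcal/mol: the gap (the 2-fluorophenyl member's barrier less the propyl member's) goes from +1.3 kcal/mol to +0.7 kcal/mol and so moves by 0.6 kcal/mol.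

Taking the counted pairs of the class together, 522 pairs of 364 reactions, barriers move by 9.3 kcal/mol in the median, gaps by 0.6 kcal/mol, each taken without its sign; in eight of ten pairs the gap moves by 1.8 kcal/mol at most; counted over the 317 pairs whose gap is called at B3LYP/def2-SVP: the same order at B3LYP-D3(BJ)/def2-SVP in 227, the other order in 8, too close to call in 82; this pair is among those counted.

Should a further pair of this class come up, what the gap is at B3LYP/def2-SVP serves as the estimate at B3LYP-D3(BJ)/def2-SVP, and eight of ten stay within 1.8 kcal/mol of that; a barrier by itself moves by 9.3 kcal/mol in the median, at least twice as far as a gap (0.6 kcal/mol); none of these numbers says how accurate either level is.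

Here the gap moves by 0.6 kcal/mol, which is within the allowance of 1.8 kcal/mol; the propyl member has the lower barrier at B3LYP/def2-SVP; at B3LYP-D3(BJ)/def2-SVP the two are too close to call.

How often such an estimate holds was counted on some computed cases of the class; for further cases it may hold less often.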